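The forecaster thought straight away of the nitrogen-oxygen bond in the ring, a weak link that should open the whole thing. Let us put the step on the board: `O=[c:2]1[o:8][n:4][c:7](-[c:9]2ccc(-c3ccc(Br)cc3)nc2)[o:3]1>>O=[C:2]=[O:8].Brc1ccc(-c2cc[c:9]([N:4]=[C:7]=[O:3])cn2)cc1`. The step drawn here, read from left to right, is a loss of carbon dioxide from a dioxazolone to an isocyanate (the Lossen type).

Look at what we have drawn. The ring has five atoms: C2, O8, N4, C7 and O3. C2 carries a carbonyl oxygen outside the ring, and C7 carries a pyridine ring through C9. That pyridine bears a bromophenyl arm at the far side. On the right of the arrow, C2 and O8 have left with the carbonyl oxygen as carbon dioxide, and C9 now carries N4, which is joined to C7, which is joined to O3. One bond forms, C9-N4, and three break, C9-C7, N4-O8 and C2-O3.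

Now let us follow the forecaster's reasoning at the board. Stretching N4-O8 would build electron deficiency at nitrogen, and that deficiency should draw the aryl group at C9 toward N4. The forecaster reasoned that C2-O3 should loosen in the same motion. The forecaster judged the pyridine ring somewhat electron-poor, and it reasoned that the aryl group would be a modest migrator. That should raise the barrier, though not dramatically, in the forecaster's view. The forecaster reasoned that loss of a very stable small molecule should make the step strongly downhill, and that the transition state should not be late. The forecaster concluded that three breaking bonds against one forming bond would place the transition state central. It expected N4-O8 stretched but unbroken, and it expected C9-N4 still long, with the aryl group bridging between C7 and N4. The forecaster guessed a length for each of those two bonds and a figure for the barrier.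

Now we go to the calculation. Its saddle point carries a single imaginary frequency of 422i cm-1. We can ask how that motion divides among the bonds on our board. Of the stretching of the four forming and breaking bonds in the imaginary mode, N4-O8 makes up 43%, and of the stretching of the four forming and breaking bonds in the imaginary mode, C2-O3 makes up 36%. Of the stretching of the four forming and breaking bonds in the imaginary mode, C9-N4 makes up 20%, and of the stretching of the four forming and breaking bonds in the imaginary mode, C9-C7 makes up 1%.

Take the ring bond between nitrogen and oxygen. We start from N4-O8 measuring 1.40 Å at the reactant end of the path and reach N4-O8 measuring 1.93 Å at the transition state. The forecast of 1.85 Å for N4-O8 was 0.08 Å too short, which counts as a hit.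

Next, the new bond to the aryl carbon. Here we have C9-N4 measuring 1.38 Å at the product end of the path, set against C9-N4 measuring 2.15 Å at the transition state. The forecast of 2.05 Å for C9-N4 was 0.10 Å too short, which counts as a hit.

Two bonds remain on the board. The carbon-oxygen ring bond goes from C2-O3 measuring 1.38 Å at the reactant end of the path to C2-O3 measuring 2.11 Å at the transition state. The bond that holds the aryl group on the ring goes from C9-C7 measuring 1.45 Å at the reactant end of the path to C9-C7 measuring 1.52 Å at the transition state.

We fix our terms for the next stretch of the board: charges are IAO charges and bond orders are Wiberg bond orders in the IAO basis, at B3LYP-D3(BJ)/def2-SVP. The saddle point has N4-O8 with a bond order of 0.35 at the transition state and C2-O3 with a bond order of 0.21, beside C9-N4 with a bond order of 0.17 and C9-C7 with a bond order of 0.86. On the two emerging fragments we find C7-O3 with a bond order of 1.50 and O8-C2 with a bond order of 1.66. The ring oxygens deserve a look too. One carries O3 with a charge of -0.30 e at the reactant end of the path beside O3 with a charge of -0.46 e at the transition state. The other carries O8 with a charge of -0.21 e at the reactant end of the path beside O8 with a charge of -0.30 e at the transition state.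

Let us write the progress of each bond next to its label. C9-N4 has made 15% of its change in bond order, and C9-C7 has made 20% of its change in bond order. N4-O8 has made 65% of its change in bond order, and C2-O3 has made 79% of its change in bond order. The four forming and breaking bonds have made 45% of their change in bond order on average. The blind forecast that the transition state would be central holds: the saddle point is central. The path runs in one stage. Along the path N4-O8 changes before C9-C7, and along the path C2-O3 changes before C9-N4.

That leaves the energies, so we settle the convention. The level is ωB97M-V/def2-TZVP//B3LYP-D3(BJ)/def2-SVP in the gas phase and the energies are given in electronic energy, unless something else is named; a barrier is counted from the reactant at its lowest located minimum. The step as a whole comes out with a reaction energy in electronic energy between the separate, relaxed molecules of the two sides at ωB97M-V/def2-TZVP//B3LYP-D3(BJ)/def2-SVP in the gas phase that comes to -38.4 kcal/mol. We can also surround the molecule with a continuum. Going from the gas phase to the SMD (solvation model based on density) continuum model of acetonitrile at B3LYP-D3(BJ)/def2-SVP, in electronic energy, moves the barrier, counted from the reactant at its lowest located minimum, by 0.4 kcal/mol, which counts as about the same. Going from the gas phase to the SMD (solvation model based on density) continuum model of toluene at B3LYP-D3(BJ)/def2-SVP, in electronic energy, moves the barrier, counted from the reactant at its lowest located minimum, by 0.1 kcal/mol, which counts as about the same.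

Finally, the height of the climb. The barrier in electronic energy above the reactant at its lowest located minimum in the gas phase, always with the saddle point and the minima on both sides as optimised at B3LYP-D3(BJ)/def2-SVP, comes to 42.1 kcal/mol at B3LYP-D3(BJ)/def2-SVP, 37.7 kcal/mol at B3LYP-D3(BJ)/def2-TZVP, 49.3 kcal/mol at ωB97X-D/def2-SVP, 45.9 kcal/mol at ωB97X-D/def2-TZVP and 45.0 kcal/mol at ωB97M-V/def2-TZVP. The blind forecast of 32.0 kcal/mol for the barrier in electronic energy above the reactant at its lowest located minimum at ωB97M-V/def2-TZVP//B3LYP-D3(BJ)/def2-SVP in the gas phase was 13.0 kcal/mol too low.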